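Let me start with what the forecaster could see. It had the two drawn structures, the list of bonds that change, the level and the medium. It had no number from the calculation. I want to walk the same road and then check each stop.

The reactant is `C=[C:7]([C:8](C)=O)/[C:2](C)=[CH:9]\C`. The product is `C=[C:7]=[C:2](C)[CH:9](C)[C:8](C)=O`. I read the labels. C8 is the carbonyl carbon of the acetyl group. It is bonded to C7. C7 also bears a methylene end and is joined to C2. C2 carries a methyl group and is double-bonded to C9. C9 has a hydrogen and a methyl group.

Now the changes. C8-C9 forms. C8-C7 breaks. So the acetyl group moves from one end of the C7, C2, C9 chain to the other end. C7-C2 rises to a double bond. C2-C9 drops to a single bond. In the product the methylene carbon, C7 and C2 make a cumulated pair of double bonds. The reacting atoms C8, C7, C2 and C9 form a ring of four atoms at the saddle point.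

What did the forecaster make of this? The forecaster reasoned that a thermal shift of a carbon group across three carbons has no easy pathway. It expected either an awkward geometry or an acyl fragment bound weakly to both ends, so the barrier should be high. The forecaster thought that the carbonyl could steady radical character at C8, and it thought the allyl-type remainder would help too. The forecaster judged that neither aid would bring the step into the range of ordinary pericyclic reactions. The forecaster argued that the product gives up the conjugation of the reactant, so the step should cost energy. It reasoned that this cost should push the transition state toward the product side, so a late one was expected. The breaking bond should then already be long, and the forming bond was expected to be somewhat shorter than it.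

Now I check. Geometry comes before energy. I begin with the forming bond, and the optimised saddle point has a C8-C9 distance of 2.07 Å at the transition state. The forecast of 2.10 Å for C8-C9 came out 0.03 Å too long, which counts as a hit. For scale, the finished bond shows a C8-C9 distance of 1.54 Å at the product end of the path.

Next the breaking bond. It starts from a C8-C7 distance of 1.51 Å at the reactant end of the path. At the saddle point the calculation finds a C8-C7 distance of 2.01 Å at the transition state. On this bond, the forecast of 2.25 Å for C8-C7 came out 0.24 Å too long. The guess that the forming bond would be shorter than the breaking bond does not hold: it is slightly longer.

Then the climb. I need a convention for the energies: the level is ωB97M-V/def2-TZVP//B3LYP-D3(BJ)/def2-SVP in the gas phase and the energies are given in electronic energy, unless something else is named; a barrier is counted from the minimum at the reactant end of the path. The computed path leads over a barrier in electronic energy above the minimum at the reactant end of the path at ωB97M-V/def2-TZVP//B3LYP-D3(BJ)/def2-SVP in the gas phase that comes to 74.4 kcal/mol. The blind forecast of 48.0 kcal/mol for the barrier in electronic energy above the minimum at the reactant end of the path at ωB97M-V/def2-TZVP//B3LYP-D3(BJ)/def2-SVP in the gas phase came out 26.4 kcal/mol too low. The two end points are separated by an 11.1 kcal/mol reaction energy in electronic energy between the minima at the two ends of the path at ωB97M-V/def2-TZVP//B3LYP-D3(BJ)/def2-SVP in the gas phase.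

How far along is the saddle point? Lengths alone do not tell me, so I turn to bond orders. A note on terms: charges are IAO charges and bond orders are Wiberg bond orders in the IAO basis, at B3LYP-D3(BJ)/def2-SVP. In the calculation, C8-C9 has made 43% of its change in bond order at the transition state. For its partner, C8-C7 has made 61% of its change in bond order. Averaging is done for me: the two forming and breaking bonds have made 52% of their change in bond order on average. As to where that places the saddle point, the blind forecast that the transition state would be late does not hold: this is a central transition state.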